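What sits on the reacting atoms in `C[C:4]#[N+:5][CH-:3]/[C:7](C)=[N:9]/C1CC1>>C[c:4]1[n:5][cH:3][c:7](C)[n:9]1C1CC1`? As drawn, from left to right, this step is a ring closure of a C-imidoyl nitrile ylide to an imidazole.

The open chain of the ylide runs through C4, N5, C3, C7 and N9. C4 carries a methyl group and is joined to N5 by a triple bond. N5 bears the formal positive charge and has C3 as its other neighbour. C3 bears one hydrogen and the formal negative charge. C7 carries the second methyl group and is joined to N9 by a double bond. N9 carries a cyclopropyl group and stands at the far end of the chain.

Which atoms have to meet for a ring to close? They are the two ends of that chain, C4 and N9, each with a methyl or cyclopropyl group already in place. The only bond that forms is C4-N9, and no bond breaks. None of the bonds within the methyl or cyclopropyl groups changes.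

What happens to the bonds along the chain? C3-C7, a single bond in the ylide, gains double-bond character. C4-N5, drawn triple, and C7-N9, drawn double, become ring bonds of the imidazole.

What is new in the product, `C[c:7]1[cH:3][n:5][c:4](C)[n:9]1C1CC1`? It has a five-membered ring closed by C4-N9, and neither formal charge remains. C4 now stands between the two ring nitrogens with its methyl group, N9 bears the cyclopropyl group, C7 its methyl group and C3 its hydrogen.

Electronic energies in the gas phase, barriers from the reactant at its lowest located minimum; both levels on geometries from B3LYP-D3(BJ)/def2-SVP.

The barrier of this step: 2.2 kcal/mol at B3LYP-D3(BJ)/def2-SVP; 1.3 kcal/mol at ωB97M-V/def2-TZVP; the move, -0.9 kcal/mol. The class's own record, 40 steps computed alike: a median move of -0.5 kcal/mol, eight of ten from -0.9 kcal/mol to +1.0 kcal/mol: this step lies at the lower edge of that span. Between B3LYP-D3(BJ)/def2-SVP and ωB97M-V/def2-TZVP the class's median move is small, -0.5 kcal/mol: on a next step of this class computed alike it is the allowance that counts: 1.5 kcal/mol around the barrier at B3LYP-D3(BJ)/def2-SVP with the median added, as in eight of ten or more of these steps. For this step the sum is 1.7 kcal/mol and the barrier at ωB97M-V/def2-TZVP 1.3 kcal/mol: 0.4 kcal/mol apart, within the allowance; with nothing added the two barriers lie 0.9 kcal/mol apart; this step is one of the 40 steps counted.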